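`CN1C[CH:7]=[C:5](N)[N:6]=[C:8]1C`

Bonds to make and break, that is where I start. C8-C7 forms. That is the one new bond, and nothing is cut outright. The rest is a reshuffling of bond orders around it. I write the step down with its labels: `CN1C[CH:7]=[C:5](N)[N:6]=[C:8]1C>>CN1C[CH:7]2[C:8]1(C)[N:6]=[C:5]2N`.

I read the reactant `CN1C[CH:7]=[C:5](N)[N:6]=[C:8]1C`. It is a six-membered ring. C7 carries one hydrogen and is drawn with a double bond to C5. C5 carries the amino group and a single bond to N6. N6 is drawn with a double bond to C8. C8 carries a methyl group and sits next to the ring nitrogen that has its own methyl group.

Now the changes. C5-C7 drops to a single bond. C5-N6 rises to a double bond. C8-N6 drops to a single bond. I check the product `CN1C[CH:7]2[C:8]1(C)[N:6]=[C:5]2N`. C8 now has four single bonds: to C7, to N6, to its methyl group and to the ring nitrogen. The chain C7, C5, N6, C8 is closed end to end, so the product is bicyclic.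

At the saddle point the reacting atoms C7, C5, N6 and C8 form a ring of four atoms. I commit to that and move on.

What is open? How high is the barrier for this closure? How does the number move when the level changes on the same set of optimised structures? And what does the product cost against the reactant?

I need a convention for the energies: what follows is electronic energy at B3LYP-D3(BJ)/def2-SVP in the gas phase wherever nothing else is named, with each barrier counted from the minimum at the reactant end of the path.

Barriers come next. For this closure, on the geometries optimised at B3LYP-D3(BJ)/def2-SVP, the saddle point's and those of the minima on both sides, the barrier in electronic energy above the minimum at the reactant end of the path in the gas phase comes to 58.7 kcal/mol at M06-2X/def2-TZVP, 55.6 kcal/mol at ωB97M-V/def2-TZVP and 58.9 kcal/mol at B3LYP-D3(BJ)/def2-SVP.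

Then the reaction energies, one after another. The calculation gives a reaction energy of 38.2 kcal/mol in electronic energy between the minima at the two ends of the path at M06-2X/def2-TZVP//B3LYP-D3(BJ)/def2-SVP in the gas phase. Next it gives a reaction energy of 34.7 kcal/mol in electronic energy between the minima at the two ends of the path at ωB97M-V/def2-TZVP//B3LYP-D3(BJ)/def2-SVP in the gas phase. Then it gives a reaction energy of 40.9 kcal/mol in electronic energy between the minima at the two ends of the path at B3LYP-D3(BJ)/def2-SVP in the gas phase.

Now I turn to the shifts of the barrier. For this saddle point, going from B3LYP-D3(BJ)/def2-SVP to M06-2X/def2-TZVP//B3LYP-D3(BJ)/def2-SVP, in electronic energy in the gas phase, moves the barrier, counted from the minimum at the reactant end of the path, by 0.2 kcal/mol, which counts as about the same. Then, going from B3LYP-D3(BJ)/def2-SVP to ωB97M-V/def2-TZVP//B3LYP-D3(BJ)/def2-SVP, in electronic energy in the gas phase, lowers the barrier, counted from the minimum at the reactant end of the path, by 3.3 kcal/mol.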